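Look with me at which groups sit on the reacting atoms in this reaction: `CCC(C)(C)[C:8]#[CH:4].Cl[B:9](Cl)[Cl:1]>>CCC(C)(C)/[C:8](=[CH:4]/[B:9](Cl)Cl)[Cl:1]`. The step drawn here, read from left to right, is a haloboration of an alkyne, boron and the halogen adding to one side over four centres. What do you see on the left? The alkyne `[CH:4]#[C:8]C(C)(C)CC` ends in C4, which carries one hydrogen and is triply bonded to C8. Attached to C8 is a carbon bearing two methyl groups and an ethyl group. The partner, `Cl[B:9](Cl)[Cl:1]`, is boron trichloride: B9 holds three chlorines, and the one to watch is labelled Cl1. And on the right? You find one molecule, `CCC(C)(C)/[C:8]([Cl:1])=[CH:4]/[B:9](Cl)Cl`, with a carbon-carbon double bond and a boron atom at one end of it. What sits at C4 on this side? B9 and the hydrogen. What sits at C8? Cl1 and the carbon with the two methyl groups and the ethyl group. B9 now has three neighbours: C4 and two chlorines. Which bonds are new? C4-B9 forms, and C8-Cl1 forms. Which bond is gone? B9-Cl1 breaks, as Cl1 passes from boron to C8. C4-C8, triple on the left, is drawn double on the right. Reaction energies are differences between the separate, relaxed molecules of the two sides; all energies are electronic energies in the gas phase; only the level of the energy changes: the geometries are those of B3LYP-D3(BJ)/def2-SVP. This step's reaction energy reads -23.4 kcal/mol at B3LYP-D3(BJ)/def2-SVP and -19.3 kcal/mol at ωB97M-V/def2-TZVP; the shift is +4.1 kcal/mol. Over 62 counted steps of this class, shifts run from +2.6 kcal/mol to +4.3 kcal/mol in eight cases of ten, with a median of +3.8 kcal/mol; among those counted, this step lies inside that span. For a further step of this class, add 3.8 kcal/mol to its reaction energy at B3LYP-D3(BJ)/def2-SVP to estimate the one at ωB97M-V/def2-TZVP, with a margin of 1.2 kcal/mol, that span's farthest reach from its median; it is the shift's spread that the margin measures: how near either level comes to the true value is another matter. This step by the rule: -23.4 kcal/mol plus 3.8 kcal/mol comes to -19.6 kcal/mol, against -19.3 kcal/mol at ωB97M-V/def2-TZVP, a gap of 0.3 kcal/mol, inside the margin.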